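What could the forecaster see? It had the structures, the bonds that change and the question. It had no number from the calculation. I start from the same drawing: `COC(=O)[CH:5]=[N+:4]=[N-:7].C[C:3]#[C:2]C(F)F>>COC(=O)[C@H:5]1[N:4]=[N:7][C:3](C)=[C:2]1C(F)F`.

The step drawn here, read from left to right, is a 1,3-dipolar cycloaddition of a diazo compound to an alkyne.

Partner A is `COC(=O)[CH:5]=[N+:4]=[N-:7]`, which bears N4, C5 and N7, and partner B is `C[C:3]#[C:2]C(F)F`, which bears C2 and C3. I read the drawing step by step. Two bonds must form, C5-C2 and N7-C3. The new ring holds five atoms: C5, N4, N7, C3 and C2. C5-N4 drops to a single bond, and C2-C3 drops from a triple to a double bond. C5 bears the ester group. C2 bears the difluoromethyl group, and C3 bears the methyl group.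

Now I follow the forecaster. The forecaster reasoned that the ester group would weaken the dipole as a donor. It judged that the two partners would match only weakly in polarity. The forecaster argued that an alkyne substituted at both ends should add to the barrier. It concluded that the barrier would reflect all of this.

Next came the distances. The forecaster reasoned that C5 would be the better donor end and C2 the better acceptor, though it was probably mistaken about C2, since the difluoromethyl group should make the far carbon, C3, the better acceptor. It expected C5-C2 to be the shorter forming bond and N7-C3 the longer one.

Then came the look of the saddle point. The forecaster thought that distorting both linear partners would push it toward the product side. It reasoned that the energy released on closing the ring would keep it from running very late. The forecaster concluded that the transition state would be central.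

I turn to the calculation. The path runs in one stage. The saddle point carries a single imaginary frequency of 437i cm-1. Of the stretching of the two forming bonds in the imaginary mode, C5-C2 makes up 55%.

I take the geometry now. The optimised structure has C5-C2 at 2.22 Å at the transition state. The forecast of 2.20 Å for C5-C2 proved 0.02 Å too short, which counts as a hit. On the nitrogen side I find N7-C3 at 2.27 Å. For this second contact, the forecast of 2.42 Å for N7-C3 proved 0.15 Å too long, which counts as a hit. The closed ring has C5-C2 at 1.49 Å at the product end of the path and N7-C3 at 1.44 Å.

Next I look at the frontier orbitals. Partner A has the HOMO of partner A at -6.8 eV at B3LYP-D3(BJ)/def2-SVP and the LUMO of partner A at -2.0 eV at B3LYP-D3(BJ)/def2-SVP. Partner B has the HOMO of partner B at -7.8 eV at B3LYP-D3(BJ)/def2-SVP and the LUMO of partner B at 0.2 eV at B3LYP-D3(BJ)/def2-SVP. The gap from the HOMO of partner A to the LUMO of partner B at B3LYP-D3(BJ)/def2-SVP, 7.1 eV, is larger than the gap from the HOMO of partner B to the LUMO of partner A at B3LYP-D3(BJ)/def2-SVP, 5.8 eV.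

Now I want the height of the climb. The setting, unless another is named: electronic energy, PBE0-D3(BJ)/def2-TZVP//B3LYP-D3(BJ)/def2-SVP, the gas phase, with a barrier measured from the complex of the two partners. One set of structures, the saddle point and the minima on both sides as optimised at B3LYP-D3(BJ)/def2-SVP, gives a barrier in electronic energy above the complex of the two partners in the gas phase of 22.4 kcal/mol at B3LYP-D3(BJ)/def2-SVP, 25.8 kcal/mol at M06-2X/def2-TZVP, 24.8 kcal/mol at ωB97X-D/6-311+G(d,p), 24.7 kcal/mol at ωB97X-D/def2-SVP and 21.3 kcal/mol at PBE0-D3(BJ)/def2-TZVP. The blind forecast of 22.0 kcal/mol for the barrier in electronic energy above the complex of the two partners at PBE0-D3(BJ)/def2-TZVP//B3LYP-D3(BJ)/def2-SVP in the gas phase proved 0.7 kcal/mol too high, which counts as a hit.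

What does the whole step release? In the calculation the step comes to a -46.5 kcal/mol reaction energy between the minima at the two ends of the path, in electronic energy at PBE0-D3(BJ)/def2-TZVP//B3LYP-D3(BJ)/def2-SVP in the gas phase.

One question remains: how far along is the saddle point? I need the electronic picture for that. By bond order is meant the Wiberg bond order in the IAO basis, by charge the IAO charge, at B3LYP-D3(BJ)/def2-SVP. The bond order of C5-C2 at the transition state, 0.30, and that of N7-C3, 0.28, are about the same. Inside the partners the structure shows a bond order of 1.26 for C5-N4 at the transition state, a bond order of 2.45 for C2-C3 and a bond order of 2.31 for N4-N7.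

I check the charges on the carbons of the new carbon-carbon bond. The starting point has C5 with a charge of -0.28 e at the reactant end of the path, and the saddle point has C5 with a charge of -0.17 e at the transition state. On the alkyne side I read C2 with a charge of -0.11 e at the reactant end of the path, and then C2 with a charge of -0.13 e at the transition state.

Now I count progress. C5-C2 has covered 30% of the way to its product bond order. N7-C3 has covered 26% of the way to its product bond order. On average the two forming bonds stand at 28% of their change in bond order. The blind forecast that the transition state would be central does not hold: the saddle point is early.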